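`CC(=O)[N-:2]/[N+:8](C)=[N:6]/C.FC(F)(F)[C:5]#[CH:7]`

An acetyl group sits on the terminal nitrogen N2 and a trifluoromethyl group on the alkyne carbon C5 in the reaction `CC(=O)[N-:2]/[N+:8](C)=[N:6]/C.FC(F)(F)[C:5]#[CH:7]>>CC(=O)[N:2]1[N:8](C)[N:6](C)[CH:7]=[C:5]1C(F)(F)F`. The step drawn here, read from left to right, is a 1,3-dipolar cycloaddition of an azimine to an alkyne. The azimine `C/[N:6]=[N+:8](\C)[N-:2]C(C)=O` is a chain of three nitrogen atoms, N2, N8 and N6, with a formal negative charge on N2. N8, the central atom, bears a methyl group and a formal positive charge. N6, at the other end of the chain, bears a methyl group of its own and is joined to N8 by a double bond. The alkyne `[CH:7]#[C:5]C(F)(F)F` has a triple bond between C5 and C7, and C7 carries the terminal hydrogen. Two bonds form: N6-C7 and N2-C5. N6-N8 drops to a single bond, and the triple bond C7-C5 becomes a double bond. The product `CC(=O)[N:2]1[C:5](C(F)(F)F)=[CH:7][N:6](C)[N:8]1C` is drawn uncharged, with a ring of five atoms: N2, N8, N6, C7 and C5. Nothing was optimised in a solvent model: the gas-phase geometries are kept, and the energy in such a model is computed on them as they are; the zero of every barrier is the separated molecules; all barriers rest on electronic energies from B3LYP-D3(BJ)/def2-SVP. This step's barrier stands at 3.4 kcal/mol in the gas phase and at 5.9 kcal/mol in a conductor-like polarizable continuum model of acetonitrile: the change of medium shifts the barrier by +2.5 kcal/mol. With 406 steps of this class counted, the median shift of the barrier is +3.6 kcal/mol; eight of ten lie between +1.4 kcal/mol and +5.9 kcal/mol; this step belongs to those counted and lies within that span. With a further step of the class in view, to get the barrier in the conductor-like model of acetonitrile, add 3.6 kcal/mol to the one in the gas phase; the margin on that is 2.3 kcal/mol (so far does the span reach from its median); the margin is as wide as the shift scatters in the class and says nothing of a model's accuracy; more than half of the median shift is margin here (2.3 kcal/mol of 3.6 kcal/mol): the direction carries to a further step, the size much less so. With this step's own numbers the rule reads 3.4 kcal/mol plus 3.6 kcal/mol, or 7.0 kcal/mol; computed in the conductor-like model of acetonitrile, the barrier is 5.9 kcal/mol, and that leaves 1.1 kcal/mol, inside the margin; the barrier in the gas phase, left as it is, lies 2.5 kcal/mol from the value computed in the conductor-like model of acetonitrile.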